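`[CoH:4]<-1(<-[C-]#[O+])(<-[CH2:3]=[CH:1]1COc1c(cc(c(c1)-n1c(n(c(n1)C)C(F)F)=O)F)Cl)(<-[C-]#[O+])<-[P:5](C)(C)C`

Start with what stays put: the aryloxymethyl arm on C1, which ends in a chlorofluorophenyl ring carrying a triazolone with methyl and difluoromethyl groups, goes through the step untouched, and the trimethylphosphine and carbonyl ligands stay on Co4 as well. Here is the whole step in one line: `[CoH:4]<-1(<-[C-]#[O+])(<-[CH2:3]=[CH:1]1COc1c(cc(c(c1)-n1c(n(c(n1)C)C(F)F)=O)F)Cl)(<-[C-]#[O+])<-[P:5](C)(C)C>>[Co:4]([C@H:1]([CH3:3])COc1cc(-n2nc(C)n(C(F)F)c2=O)c(F)cc1Cl)(<-[C-]#[O+])(<-[C-]#[O+])<-[P:5](C)(C)C`

How to read it: an arrow marks a ligand atom that lends electrons to the metal, and neighbouring carbons with arrows are held side-on as one unit. At the start Co4 bears trimethylphosphine and two carbon monoxide ligands. The alkene is C1-C3, with C3 as its terminal carbon, and H4 is the hydride bonded to Co4. On the other side, C1 is bonded to Co4 as a secondary alkyl carbon, C3 has become a methyl group holding the former H4, and the ether oxygen of the arm stays unattached to the metal. What happens here is a hydride shift from cobalt to the end carbon of a bound alkene. C3-H4 forms, and Co4-H4 and Co4-C3 pass into an agostic contact. At the end H4 and C3 are held by Co4 in an agostic contact that is not drawn. The alkene starts lined up with the bond from Co4 to H4. At the start P5 stands opposite H4 on Co4, and at the end it stands beside H4. The neural network potential OrbMol v2 produced geometries and energies; OrbMol v2 imitates ωB97M-V/def2-TZVPD, and a small network taught at that level on like steps corrected energies and geometries alike. All three points were calculated with paired spins, as a singlet.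

The forecaster was given the drawing, the kind of step, the method and a note on the starting form, and no number. The forecaster read the start as a saturated cobalt hydride and reasoned that the strongly donating phosphine weakened and polarised the Co4-H4 bond, giving the hydrogen some hydridic character. It judged that the carbonyls drained electron density from the metal through back-donation, which loosened the alkene hold. It expected no costly rotation, only a simple slide of H4 onto C3 over a small barrier. It judged the aryloxymethyl group remote (mistakenly, since the group is bonded directly to C1) and mildly electron-withdrawing, adding only a little crowding as C1 became a secondary alkyl carbon on cobalt. It reasoned that the product, though formally unsaturated, recovered much of the lost bonding by keeping H4 near the metal in an agostic contact, with perhaps weak help from the ether oxygen. It expected the new carbon-hydrogen and metal-carbon bonds to nearly balance the lost metal-hydride bond and alkene hold, leaving the product slightly uphill. For the saddle point it expected an early to central geometry, with the hydrogen staying near the metal throughout.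

How tall is the climb from the start? Barriers are counted from the starting minimum, in gas-phase electronic energy. The step climbs an activation barrier of 1.3 kcal/mol. The path began from a single initial conformer. The guess for the barrier, 10.0 kcal/mol, lay 8.7 kcal/mol too high. And where does the step finish? The end lies 8.6 kcal/mol below the start, which leaves a return barrier of 9.9 kcal/mol. The guess for end minus start, 2.0 kcal/mol, turned out 10.6 kcal/mol too high. One barrier of the step, forward or back, lies near the method's error. Worth writing down: zero-point energy is missing from the electronic energies, while a hydrogen moves in this step.

Where is the moving hydrogen at the top of the climb? C3-H4 goes from 1.68 Å in the transition structure to 1.16 Å in the product form. On C3-H4 at the saddle point the forecaster said 1.65 Å, which is 0.03 Å too short. Does cobalt let go of it early? Co4-H4 moves from 1.47 Å in the reactant form to 1.49 Å at the saddle and to 1.77 Å in the product form. The forecast of 1.55 Å for Co4-H4 in the transition state turned out 0.06 Å too long. What happens to the contact with C3? Co4-C3 passes from 2.17 Å through 2.12 Å in the transition state to 2.22 Å. And the carbon that ends up as the alkyl carbon on cobalt? Co4-C1 is 2.08 Å at the saddle point and 1.95 Å in the product form. C1-C3 reads 1.40 Å at the saddle point, against 1.36 Å in the reactant form and 1.50 Å in the product form. What shape does the moving unit take at the top? The angle C1-Co4-H4 measures 90° in the transition state, and the angle Co4-H4-C3 is 84° at the saddle point.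

Last, the boundaries of these notes. This is one step of the cycle, from a complex treated as already formed. Forms with the ligands rearranged were not computed. No other reactive group of the molecule was examined. The calculation did not choose which carbon ends on cobalt; the drawing set it.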